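Which ring of atoms carries the change in `CC(=O)/[CH:6]=[CH:4]/[CH:7]=[CH2:9].C1CC([CH:2]=[O:1])C1>>CC(=O)[C@@H:6]1[CH:4]=[CH:7][CH2:9][C@H:2](C2CCC2)[O:1]1`? At the saddle point the reacting atoms form a ring of six: C9, C7, C4, C6, O1 and C2. Read from the drawing, C9-C2 forms and C6-O1 forms. C2-O1 drops to a single bond, C9-C7 and C4-C6 each drop to a single bond, and C7-C4 rises to a double bond. The carbonyl group on C6 and the cyclobutyl group on C2 stand outside that ring. The saddle point is endo, with the carbonyl group on C6 s-cis to the reacting C4-C6 double bond.

The step drawn here, read from left to right, is a hetero-Diels-Alder reaction of a diene with a heterodienophile.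

Before trusting any barrier, a sceptic has to ask where the structures come from. The saddle point and the minima on both sides were optimised at B3LYP-D3(BJ)/def2-SVP, and each other level is a single point on those structures. Two things stay open. How far does the barrier differ from level to level? And what becomes of the reaction energy? Unless the sentence names something else, read every energy as electronic energy at B3LYP-D3(BJ)/def2-SVP in the gas phase and every barrier as measured from the separated molecules.

The shifts come ahead of the barriers themselves. What does the dispersion term contribute at this saddle point? At B3LYP-D3(BJ)/def2-SVP, in electronic energy, the D3(BJ) dispersion term lowers the barrier, counted from the separated molecules, by 8.9 kcal/mol. What does a single point at PBE0-D3(BJ)/def2-TZVP do to the count? Set against B3LYP-D3(BJ)/def2-SVP, PBE0-D3(BJ)/def2-TZVP//B3LYP-D3(BJ)/def2-SVP moves the barrier, counted from the separated molecules, by 0.9 kcal/mol: the two values count as about the same; both barriers are in electronic energy in the gas phase. And a single point at ωB97X-D/def2-SVP? Set against B3LYP-D3(BJ)/def2-SVP, ωB97X-D/def2-SVP//B3LYP-D3(BJ)/def2-SVP raises the barrier, counted from the separated molecules, by 2.7 kcal/mol; both barriers are in electronic energy in the gas phase.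

A shift is a difference between two numbers, and a careful reader wants the numbers too. How high is the barrier at each level, taken in the same order? Keeping the structures of the saddle point and of the minima on both sides as B3LYP-D3(BJ)/def2-SVP gave them, the barrier in electronic energy above the separated molecules in the gas phase is 20.0 kcal/mol at B3LYP-D3(BJ)/def2-SVP, 28.9 kcal/mol at B3LYP/def2-SVP, 20.9 kcal/mol at PBE0-D3(BJ)/def2-TZVP and 22.7 kcal/mol at ωB97X-D/def2-SVP.

The other end of the path needs the same care. What separates the product from the two starting molecules, level by level? The calculation starts from a reaction energy of -25.2 kcal/mol at B3LYP-D3(BJ)/def2-SVP in the gas phase, in electronic energy, between the separate, relaxed molecules of the two sides. Beside it stands a reaction energy of -17.0 kcal/mol at B3LYP/def2-SVP//B3LYP-D3(BJ)/def2-SVP in the gas phase, in electronic energy, between the separate, relaxed molecules of the two sides. Then comes a reaction energy of -27.9 kcal/mol at PBE0-D3(BJ)/def2-TZVP//B3LYP-D3(BJ)/def2-SVP in the gas phase, in electronic energy, between the separate, relaxed molecules of the two sides. The final entry is a reaction energy of -31.7 kcal/mol at ωB97X-D/def2-SVP//B3LYP-D3(BJ)/def2-SVP in the gas phase, in electronic energy, between the separate, relaxed molecules of the two sides.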